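Start with the groups that sit on and next to the reacting atoms in this reaction: `COC(=O)C[C:5]#[N+:3][S-:4].Fc1cccc([CH:2]=[O:9])c1>>COC(=O)C[C:5]1=[N:3][S:4][O:9][C@@H:2]1c1cccc(F)c1`. As drawn, from left to right, this step is a 1,3-dipolar cycloaddition of a nitrile sulfide to a carbonyl group. This way round is one of two ways in which these two partners could add; calculation alone does not settle which way such partners take in an experiment.

What do you see in the left-hand molecule, `COC(=O)C[C:5]#[N+:3][S-:4]`? You see a chain of three atoms, C5, N3 and S4, with a triple bond C5-N3. The formal charges are plus on N3 and minus on S4. What sits on C5? A methylene group sits there, and that methylene carries a methyl ester group.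

Now take the right-hand molecule, `[O:9]=[CH:2]c1cccc(F)c1`, an aldehyde. Its carbon C2 has a double bond to O9, and it carries one hydrogen and a benzene ring. On that ring, the fluorine stands meta to C2.

Which atoms meet? Two bonds form: C5-C2 joins the carbon end of the nitrile sulfide to the carbonyl carbon, and S4-O9 joins its sulfur end to the carbonyl oxygen. In the same step, C5-N3 drops to a double bond and C2-O9 drops to a single bond.

What is new in `COC(=O)C[C:5]1=[N:3][S:4][O:9][C@@H:2]1c1cccc(F)c1`? It has a five-membered ring and no formal charges. In that ring, S4 now bears N3 and O9, O9 now bears S4 and C2, and C5 now bears C2 beside its methylene group. C2 is drawn as a stereocentre, with its hydrogen and its fluorinated ring.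

Barriers from the separated molecules, in electronic energy, in the gas phase, on geometries optimised at B3LYP-D3(BJ)/def2-SVP. -2.6 kcal/mol: by so much this step's barrier moves from M06-2X/def2-TZVP, 16.2 kcal/mol, to ωB97M-V/def2-TZVP, 13.6 kcal/mol. The moves of 52 steps computed alike in its class have the median -1.9 kcal/mol; eight of ten are found in the span from -2.4 kcal/mol to -1.4 kcal/mol: this step lies under the lower end of that span. What to allow for on a next step of this class computed alike: 0.5 kcal/mol around the barrier at M06-2X/def2-TZVP with the class's median added, as in eight of ten or more of these steps. With no median added, this step's two barriers, 16.2 kcal/mol and 13.6 kcal/mol, are 2.6 kcal/mol apart; adding the median gives 14.3 kcal/mol and leaves 0.7 kcal/mol: outside the allowance. This step does not belong to the 52 steps counted.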